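`[H]/[O+:5]=[C-:4]\[CH:6](C(N)=O)[CH2:8]C`

C8-C4 to make, C8-C6 to break, all in one step: `[H]/[O+:5]=[C-:4]\[CH:6](C(N)=O)[CH2:8]C>>C[CH2:8]/[C:4]([OH:5])=[CH:6]/C(N)=O`. In this step, as in every member of its class, a carbon-carbon bond forms, a carbon-carbon bond breaks, a carbon-carbon single bond becomes a double bond and a carbon-oxygen double bond becomes a single bond; the members are steps that start from one molecule, all from a public data set and recomputed here. The sorting looks at the changing bonds and at which of them share an atom, at nothing beyond in the molecule; the members hold up to 10 non-hydrogen atoms.

Start with the reactant, and read it carefully, because the left end looks odd. C4 has two neighbours, O5 and C6, and no hydrogen. It is drawn with a formal negative charge. O5 is double-bonded to C4, carries one hydrogen and is drawn with a formal positive charge. C6 is the branch point: it bears one hydrogen, a primary amide group attached through its carbonyl carbon, and C8. C8 is the methylene end of an ethyl group; the methyl carbon beyond it has no label and stays out of the reacting set.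

Those two sigma changes carry the ethyl group from C6 to C4. C4-O5 drops to a single bond, and C4-C6 rises to a double bond. At the saddle point, C4, C6 and C8 form a three-membered ring, with O5 outside it.

The product is a neutral enol. What is new: C4 bears the ethyl group, O5 is a hydroxyl oxygen, and the new C4-C6 double bond carries the amide group at C6.

Gas phase, electronic energies, barriers from the minimum at the reactant end of the path; the geometries come from B3LYP-D3(BJ)/def2-SVP. From M06-2X/def2-TZVP to ωB97M-V/def2-TZVP this step's barrier goes from 35.0 kcal/mol to 36.1 kcal/mol: by +1.1 kcal/mol. Its class, 62 steps computed alike, has a median of +1.8 kcal/mol for that change, with eight of ten from +1.2 kcal/mol to +3.1 kcal/mol: this step lies under the lower end of that span. In eight of ten or more of these steps the class's median, added to the barrier at M06-2X/def2-TZVP, gave the barrier at ωB97M-V/def2-TZVP to within 1.3 kcal/mol: on a next step of the class computed alike allow for that much. Left as it stands, this step's 35.0 kcal/mol at M06-2X/def2-TZVP lies 1.1 kcal/mol from its barrier at ωB97M-V/def2-TZVP; the sum with the median, 36.8 kcal/mol, is 0.7 kcal/mol off, within the allowance; that allowance is the span's longer side from the median: a step can lie beyond the end nearer the median and within the allowance. This step is itself among the 62 steps counted.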